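On the board we have two open-chain molecules. One is a diazo ketone: an acetyl group on a carbon that carries a hydrogen and the linear diazo unit, drawn with a positive inner nitrogen and a negative outer nitrogen. The other is an enal with a methyl group at one end of its trans double bond and an aldehyde group at the other. The whole reaction is `CC(=O)[CH:4]=[N+:5]=[N-:2].C/[CH:9]=[CH:7]/C=O>>CC(=O)[C@@H:4]1[N:5]=[N:2][C@H:7](C=O)[C@H:9]1C`. Two bonds form, C4-C9 and N2-C7, and no bond breaks, so a ring closes. To fix our names, partner A is `CC(=O)[CH:4]=[N+:5]=[N-:2]`, which bears N2, C4 and N5, and partner B is `C/[CH:9]=[CH:7]/C=O`, which bears C7 and C9. In the calculation, where the path begins, the two partners lie side by side in one complex.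

Atom by atom, the IAO charge, at B3LYP-D3(BJ)/def2-SVP, in e at the reactant end of the path, then at the transition state, then at the product end: C4 -0.27, -0.15, -0.09; N5 0.24, 0.13, -0.10; N2 -0.09, -0.04, -0.11; C9 -0.04, -0.08, -0.13; C7 -0.23, -0.24, -0.09.

N5 is the inner nitrogen of the diazo unit, the one we draw with the formal positive charge, and it sits between the acetyl-bearing carbon and the outer nitrogen. The computed charges show that on the way to the transition state N5 has become more negative by 0.11 e: the largest such shift among the labelled atoms. C4 is its neighbour, the diazo carbon that holds the acetyl group and one hydrogen. For this carbon we read that the largest shift toward positive charge among the labelled atoms on the way to the transition state is C4's: 0.12 e.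

In the order given above, the bonds that change have these Wiberg orders (IAO basis, at B3LYP-D3(BJ)/def2-SVP): C4-C9 0.00, 0.45, 0.96; N2-C7 0.00, 0.26, 0.96; C4-N5 1.38, 1.20, 0.99; C9-C7 1.80, 1.41, 0.98; N5-N2 2.39, 2.33, 1.96.

C4-C9 joins the diazo carbon to the alkene carbon that carries the methyl group. N2-C7 joins the outer nitrogen to the alkene carbon next to the aldehyde group. For these two new bonds, at the transition state C4-C9, which forms, has gone through 47% of its change in bond order, the most among the bonds that form or break, and N2-C7, which forms, through 27%, the least.

The diazo unit of partner A is drawn linear in the starting structure, and in the product its atoms N2, N5 and C4 are members of a five-membered ring. Partner B brings its alkene carbons into that same ring, each keeping its methyl or aldehyde group. The calculation tells us that to reach its shape at the transition state partner A needs 21.6 kcal/mol of electronic energy and partner B 12.0 kcal/mol at B3LYP-D3(BJ)/def2-SVP in the gas phase: the larger part of the distortion is partner A's. Between the two molecules in those shapes we find an electronic interaction energy of -24.3 kcal/mol between the two distorted partners at the transition state at B3LYP-D3(BJ)/def2-SVP in the gas phase.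

We set the inner nitrogen and the diazo carbon beside the two new bonds of the ring: N5 is an end of neither C4-C9 nor N2-C7; C4 is an end of C4-C9, the bond that has come furthest.

For the closure of the ring through C4-C9 and N2-C7 the computed result is a barrier of 14.0 kcal/mol in electronic energy above the separated molecules at ωB97M-V/def2-TZVP//B3LYP-D3(BJ)/def2-SVP in the gas phase.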